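`CN1[CH2:8][C:9]([Si](C)(C)C)=[C:3](C)[CH2:1]1>>Cn1[cH:8][c:9]([Si](C)(C)C)[c:3](C)[cH:1]1.[H][H]`

`CC(C)[C:9]1=[C:3](C)[CH2:1]N(C)[CH2:8]1>>CC(C)[c:9]1[c:3](C)[cH:1]n(C)[cH:8]1.[H][H]`

The two reactions drawn here belong to one class: read from left to right, each is a loss of dihydrogen from a five-membered ring (a 1,4-elimination across the ring).

Same in both reactions, the trimethylsilyl member and the isopropyl member: the ring. It has five atoms, one nitrogen and four carbons, and the nitrogen carries a methyl group. Going round from the nitrogen, the ring atoms are C8, C9, C3 and C1, and C1 closes back onto the nitrogen. C9 and C3 share the ring double bond, and C3 carries a methyl group. C8 and C1 are the two ring methylene carbons flanking the nitrogen, with H8 on C8 and H1 on C1. One bond forms, H8-H1, and two bonds break, H8-C8 and C1-H1.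

The one change sits on C9. The trimethylsilyl member has its trimethylsilyl group there, attached through silicon, and the isopropyl member has its isopropyl group there, attached through the branching carbon. C9 is bonded directly to C8, one of the two carbons that lose a hydrogen, and C1 lies two bonds from C9, across C3.

Each reaction gives two products: dihydrogen and a pyrrole. The pyrrole keeps both methyl groups and the group on C9, and C8 and C1 each carry one hydrogen.

For either member a barrier is the height above the reactant at its lowest located minimum; one set of geometries, from B3LYP-D3(BJ)/def2-SVP, serves both levels; gaps of 1.0 kcal/mol or less are left uncalled; electronic energy and the gas phase apply to every barrier here.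

For the trimethylsilyl member the barrier at M06-2X/def2-TZVP is 47.9 kcal/mol, for the isopropyl member it is 49.8 kcal/mol: the two lie 1.9 kcal/mol apart, and the trimethylsilyl member has the lower barrier.

At ωB97M-V/def2-TZVP the barrier is 47.0 kcal/mol for the trimethylsilyl member and 48.9 kcal/mol for the isopropyl member: the two lie 1.9 kcal/mol apart, and the trimethylsilyl member has the lower barrier.

Set against M06-2X/def2-TZVP, ωB97M-V/def2-TZVP moves the trimethylsilyl member's barrier by -0.9 kcal/mol and the isopropyl member's by -0.9 kcal/mol: taken as the isopropyl member's barrier less the trimethylsilyl member's, the gap is +1.9 kcal/mol before the change and after, the same to the tenth.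

Across 213 counted pairs of 178 reactions in this class, the sizes of the moves have these medians: 1.1 kcal/mol for a barrier, 0.1 kcal/mol for a gap; for eight of ten gaps the move is 0.2 kcal/mol or less; where the gap is called at M06-2X/def2-TZVP, in 75 pairs, the order holds at ωB97M-V/def2-TZVP in 65, turns in none and is too close to call in 10; the count takes in this pair too.

Where a further pair of the class comes in, what the gap is at M06-2X/def2-TZVP serves as the estimate at ωB97M-V/def2-TZVP, and eight of ten stay within 0.2 kcal/mol of that; a single barrier is another matter: its median move, 1.1 kcal/mol, is at least twice the gap's, 0.1 kcal/mol; what is counted is what the change of level does to a pair's gap, not the error of either level.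

With 0.0 kcal/mol, the move of this pair's gap lies within the allowance of 0.2 kcal/mol; and the order stands: the lower barrier is the trimethylsilyl member's at M06-2X/def2-TZVP and at ωB97M-V/def2-TZVP.

How often such an estimate holds was counted on some computed cases of the class; for further cases it may hold less often.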